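How high is the barrier of `[F:3][C:1][F:5].CCC(=O)C(C)(C)[C:4]#[CH:9]>>CCC(=O)C(C)(C)[C:4]1=[CH:9][C:1]1([F:3])[F:5]`, and how far does that number differ from one level of theory to another on the same structures?

Two bonds have to be made, C1-C9 and C1-C4, and the drawing breaks none. C1 arrives carrying F3 and F5 and nothing else, and both fluorines stay on it. C4 and C9 are the two carbons of the terminal triple bond: C9 carries the hydrogen, and C4 is attached to the carbon with two methyl groups, which leads on to the ketone. On the right of the arrow, C1, C4 and C9 make up a three-membered ring, and C4-C9 is drawn as a double bond there. The ketone is the same on both sides. As drawn, from left to right, this step is an addition of a singlet carbene to an alkyne (a cyclopropene forms).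

The saddle point and the minima on both sides were optimised at B3LYP-D3(BJ)/def2-SVP in the gas phase. Every other level is a single point on those structures. What does the geometry's own level give for the barrier, what do the other levels give, and how large is each shift?

What follows is electronic energy at B3LYP-D3(BJ)/def2-SVP in the gas phase, with each barrier counted from the separated molecules, wherever nothing else is named. The saddle point of the optimisation comes with a 3.8 kcal/mol barrier in electronic energy above the separated molecules at B3LYP-D3(BJ)/def2-SVP in the gas phase. The first single point keeps the method of the optimisation and changes the basis set; it gives a 7.5 kcal/mol barrier in electronic energy above the separated molecules at B3LYP-D3(BJ)/def2-TZVP//B3LYP-D3(BJ)/def2-SVP in the gas phase. Two further levels use that same basis set, each with a density functional of its own. The first of these yields a 5.1 kcal/mol barrier in electronic energy above the separated molecules at PBE0-D3(BJ)/def2-TZVP//B3LYP-D3(BJ)/def2-SVP in the gas phase. The last yields a 10.8 kcal/mol barrier in electronic energy above the separated molecules at ωB97X-D/def2-TZVP//B3LYP-D3(BJ)/def2-SVP in the gas phase.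

Now the whole step, from the left side of the arrow to the right. The geometry's own level gives a -58.3 kcal/mol reaction energy in electronic energy between the separate, relaxed molecules of the two sides at B3LYP-D3(BJ)/def2-SVP in the gas phase. The single point with the new basis set gives a -49.9 kcal/mol reaction energy in electronic energy between the separate, relaxed molecules of the two sides at B3LYP-D3(BJ)/def2-TZVP//B3LYP-D3(BJ)/def2-SVP in the gas phase. The next level in the same order gives a -60.4 kcal/mol reaction energy in electronic energy between the separate, relaxed molecules of the two sides at PBE0-D3(BJ)/def2-TZVP//B3LYP-D3(BJ)/def2-SVP in the gas phase. The last one gives a -53.2 kcal/mol reaction energy in electronic energy between the separate, relaxed molecules of the two sides at ωB97X-D/def2-TZVP//B3LYP-D3(BJ)/def2-SVP in the gas phase.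

That leaves the shifts in the barrier, taken level by level in the same order. For the basis set alone, going from B3LYP-D3(BJ)/def2-SVP to B3LYP-D3(BJ)/def2-TZVP//B3LYP-D3(BJ)/def2-SVP, in electronic energy in the gas phase, raises the barrier, counted from the separated molecules, by 3.7 kcal/mol. For the next single point, going from B3LYP-D3(BJ)/def2-SVP to PBE0-D3(BJ)/def2-TZVP//B3LYP-D3(BJ)/def2-SVP, in electronic energy in the gas phase, raises the barrier, counted from the separated molecules, by 1.3 kcal/mol. For the last one, going from B3LYP-D3(BJ)/def2-SVP to ωB97X-D/def2-TZVP//B3LYP-D3(BJ)/def2-SVP, in electronic energy in the gas phase, raises the barrier, counted from the separated molecules, by 7.0 kcal/mol.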